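Let me start with what is drawn. The fluoro member runs `F/[CH:1]=[CH:4]/[CH:2]=[CH2:5].COc1ccccc1[CH:7]=[O:9]>>COc1ccccc1[C@H:7]1[CH2:5][CH:2]=[CH:4][C@H:1](F)[O:9]1`. The hydrogen member runs `[CH2:5]=[CH:2][CH:4]=[CH2:1].COc1ccccc1[CH:7]=[O:9]>>COc1ccccc1[C@H:7]1[CH2:5][CH:2]=[CH:4][CH2:1][O:9]1`. I read the labels. The four-carbon chain runs C1, C4, C2, C5. The aldehyde carbon is C7 and its oxygen is O9. The partner is the same in both members: an aldehyde on a benzene ring with a methoxy group on the neighbouring ring carbon. C5 is a methylene end in both members. C1 is the other end of the chain. There sits the one change: fluorine in one member, hydrogen in the other. I note the place. The group stands directly on an atom that gains a bond. Two bonds must form. C5-C7 forms at one end of the chain. C1-O9 forms at the other. That closes a ring of six atoms. Then C2-C4 rises to a double bond. C7-O9 drops to a single bond. C5-C2 and C4-C1 drop to single bonds as well.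

What would one expect from the structures alone? The forecaster reasoned that C5-C7 should be the further along at the transition state. It thought that C1 would then carry some positive character while waiting for O9. It argued that fluorine lone pairs would stabilise that character even against an inductive pull. It reasoned that the growing bond to oxygen should bring a second gain, with oxygen lone pairs delocalising into the carbon-fluorine antibond. The forecaster concluded that the fluoro member would have the lower barrier, and it guessed a figure for the gap.

For the energies, unless something else is named, barriers are counted from the separated molecules and given in electronic energy, in the gas phase, at ωB97M-V/def2-TZVP//B3LYP-D3(BJ)/def2-SVP. On the order of the two barriers: the blind forecast that the fluoro member would have the lower barrier holds: the barrier in electronic energy above the separated molecules at ωB97M-V/def2-TZVP//B3LYP-D3(BJ)/def2-SVP in the gas phase for the fluoro member, 23.1 kcal/mol, is lower than that for the hydrogen member, 26.7 kcal/mol. The blind forecast of 1.5 kcal/mol for the gap by which the fluoro member would lie below the other, both barriers taken in electronic energy above the separated molecules at ωB97M-V/def2-TZVP//B3LYP-D3(BJ)/def2-SVP in the gas phase, came out 2.1 kcal/mol too small. For the one change on C1, the barrier in electronic energy above the separated molecules at ωB97M-V/def2-TZVP//B3LYP-D3(BJ)/def2-SVP in the gas phase of the fluoro member lies 3.6 kcal/mol below that of the hydrogen member.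

Now I go to the transition states. Both are exo, with the reacting atoms in a ring of six atoms. Bond orders are Wiberg bond orders in the IAO basis, at B3LYP-D3(BJ)/def2-SVP. Fluorine stands on C1. I take C1-O9 now. The share of its change in bond order that C1-O9 has made at the transition state of the hydrogen member, 44%, is larger than that at the transition state of the fluoro member, 38%. I note both shares and move on. Then C5-C7, at the other end of the chain, with both distances beside it. The two members are about the same in the C5-C7 distance, the C1-O9 distance and the share of its change in bond order that C5-C7 has made, all at the transition state. How evenly do the two new bonds grow within each member? At the transition state of the fluoro member, C5-C7 and C1-O9 are about equally far along, and at the transition state of the hydrogen member, C1-O9 and C5-C7 are about equally far along. Where on the path does each saddle point stand? The transition state is central in both members. Now the far end of the step. The reaction energy in electronic energy between the separate, relaxed molecules of the two sides at ωB97M-V/def2-TZVP//B3LYP-D3(BJ)/def2-SVP in the gas phase for the hydrogen member, -24.9 kcal/mol, is higher than that for the fluoro member, -34.2 kcal/mol. One check remains on the barriers: the barrier in electronic energy above the separated molecules at B3LYP-D3(BJ)/def2-SVP in the gas phase for the hydrogen member, 21.6 kcal/mol, is higher than that for the fluoro member, 18.2 kcal/mol.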